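What can I read off this step, and how far can I carry its numbers to a further step?

Look at the drawing: `ClC=[C:8]=[O:3].O=[C:4]=[CH:1]Br>>O=[C:4]1[O:3]/[C:8](=C\Cl)[C@@H:1]1Br`. A chlorine sits on the unlabelled carbon next to C8, and a bromine and a hydrogen sit on C1. As drawn, from left to right, this step is a [2+2] cycloaddition of two ketenes to a 4-alkylidene beta-lactone (the diketene type). On the left stand two separate molecules: `ClC=[C:8]=[O:3]` is chloroketene, with C8 as its central carbon and O3 as its oxygen, and `O=[C:4]=[CH:1]Br` is bromoketene, with C4 as its central carbon and C1 as its end carbon. On the right stands one molecule, `O=[C:4]1[O:3]/[C:8](=C\Cl)[C@@H:1]1Br`. Its ring is four-membered. The new bond C1-C8 joins the end carbon of bromoketene to the central carbon of chloroketene, and the new bond C4-O3 joins the central carbon of bromoketene to the oxygen of chloroketene. Nothing is lost outright: C1-C4 drops to a single bond, and C8-O3 drops to a single bond. As drawn, C1 is a stereocentre in the product, and the exocyclic double bond at C8 has a defined geometry.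

The level is B3LYP-D3(BJ)/def2-SVP in the gas phase, for geometries and harmonic frequencies too; both reaction energies are taken between the separate, relaxed molecules of the two sides, the reactant side's energy being taken off the product side's; the class is one in which two molecules become one; free energies are for ideal gases at 298.15 K, each species at 1 atm. This step's reaction energy is -36.0 kcal/mol in electronic energy and -18.8 kcal/mol in free energy: a correction of +17.2 kcal/mol. +14.1 kcal/mol is the entropy term by itself: two freely moving molecules have become one, which trades translation and rotation for vibration; the rest of the correction, +3.1 kcal/mol, is zero-point energy and thermal enthalpy. Across all classes, over 22,021 computed steps in which two molecules become one (none larger than 28 non-hydrogen atoms), the corrections have their median at +18.1 kcal/mol; +16.1 kcal/mol to +19.7 kcal/mol holds four in five; for a step whose class is not counted, that gives: electronic reaction energy plus 18.1 kcal/mol, margin 2.0 kcal/mol. The margin is too narrow for some kinds of joining, though, whose correction is only about 15 kcal/mol. In this class by itself 134 steps are counted: a median correction of +17.4 kcal/mol, with four in five from +16.9 kcal/mol to +18.1 kcal/mol; this step lies inside that range. With the class known, add 17.4 kcal/mol to a further step's electronic reaction energy to get the one in free energy, with a margin of 0.7 kcal/mol, as far as that range reaches from the median; neither margin says how accurate a reaction energy is at this level: each measures the spread of the correction. The coarser rule, worked on this step, gives -17.9 kcal/mol where the calculation has -18.8 kcal/mol: 0.9 kcal/mol apart, inside the coarser rule's margin of 2.0 kcal/mol. Worked with the class's median, -36.0 kcal/mol plus 17.4 kcal/mol comes to -18.6 kcal/mol, 0.2 kcal/mol from the computed -18.8 kcal/mol, inside the class's margin of 0.7 kcal/mol; the nearer estimate is the class's.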